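Picture the forecaster's first thought on seeing these two molecules: it expected a very hard step. The reactants are `C[CH3:5]` and `C[N:1](C)[C:3](=O)O`, and the products are `C[NH:1]C` and `C[CH2:5][C:3](=O)O`. Read the labels with me. C3-C5 forms and N1-H5 forms. C5-H5 breaks and N1-C3 breaks. The four reacting atoms close a ring of four atoms at the transition state.

What did the forecaster make of that? The forecaster reasoned that nothing helps the alkane carbon, with neither a catalyst nor polar activation at hand. It reasoned that a strong, non-acidic bond from carbon to hydrogen would have to be broken beside a carbon-nitrogen bond that the neighbouring carbonyl group stabilises. The forecaster thought that the nitrogen lone pair would have to twist out of conjugation to accept H5, and that this would add to the cost. In the forecaster's view the two oxygen atoms on C3 would give some of that back. A very high barrier was expected on this reasoning.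

And the geometry? The forecaster pictured C5 with five neighbours, gripping H5 while it approached C3. It expected the bond from C5 to H5 to be clearly stretched in so tight a ring. The new carbon-carbon contact should remain long, the forecaster argued, because a front-side attack at C5 was thought to be awkward. The forecaster judged that the energy balance would push the transition state toward neither side. With H5 pictured between C5 and N1 and the carbon-carbon bond partly made, it guessed a central transition state.

The saddle point and the energies are the RGD1 data set's: electronic energies at B3LYP-D3/TZVP in the gas phase, each side as the set optimised it, each molecule on its own. The set assigned the saddle point to this reaction with a trained classifier and reports no path followed from it at a DFT level. Bond orders (Wiberg, IAO basis) and IAO charges are ours, at B3LYP-D3(BJ)/def2-SVP on the set's geometries.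

Take the forming carbon-carbon bond to begin with. The optimised saddle point has C3-C5 at 2.20 Å at the transition state, and the forecast of 1.95 Å for C3-C5 came out 0.25 Å too short. What about the hydrogen that changes hands? On the carbon side the geometry shows C5-H5 at 1.57 Å. The forecast of 1.42 Å for C5-H5 came out 0.15 Å too short, which counts as a hit. The other two ring bonds appear as N1-H5 at 1.19 Å and N1-C3 at 1.57 Å.

How far has each bond come? Here you turn to the bond orders: C5-H5 has made 72% of its change in bond order, and N1-H5 has made 57% of its change in bond order. For the two bonds at C3, C3-C5 has made 33% of its change in bond order, and N1-C3 has made 35% of its change in bond order. Averaged over the ring, the four forming and breaking bonds have made 49% of their change in bond order on average. On the look of the saddle point, the blind forecast that the transition state would be central holds: the saddle point is central.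

Now the energies. Between the two sides the calculation finds an 11.4 kcal/mol reaction energy. For the back reaction there is a 69.7 kcal/mol reverse barrier above the separate products. How high is the forward climb? The saddle point stands for an 81.2 kcal/mol barrier above the separate reactants, and the blind forecast of 90.0 kcal/mol for the barrier came out 8.8 kcal/mol too high.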